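In `C[N-:3][N+:4]#[C:2]C(F)(F)F.NC(=O)[CH:5]=[CH2:1]>>C[N:3]1[N:4]=[C:2](C(F)(F)F)[CH2:1][C@@H:5]1C(N)=O` two bonds have to be made, C2-C1 and N3-C5, and the multiple bonds C2-N4 and C1-C5 each have to drop by one order. The step drawn here, read from left to right, is a 1,3-dipolar cycloaddition of a nitrile imine to an alkene.

One molecule, `C[N-:3][N+:4]#[C:2]C(F)(F)F`, holds the reacting chain C2, N4, N3. N3 carries a methyl group and the formal negative charge. N4 carries the formal positive charge and stands in a triple bond to C2, and C2 bears a trifluoromethyl group and no hydrogen. The other molecule, `NC(=O)[CH:5]=[CH2:1]`, is acrylamide, and its carbon-carbon double bond is C1-C5. C1 is a terminal methylene end with two hydrogens. C5 bears one hydrogen and the primary amide group, joined through its carbonyl carbon.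

The new bond C2-C1 links the chain carbon that bears the trifluoromethyl group to the methylene end. The new bond N3-C5 links the nitrogen that bears the methyl group to the carbon that bears the amide group. C1-C5 drops to a single bond, and C2-N4 drops from a triple bond to a double bond. N3-N4 is drawn as a single bond on both sides of the reaction.

The product, `C[N:3]1[N:4]=[C:2](C(F)(F)F)[CH2:1][C@@H:5]1C(N)=O`, has a new five-membered ring of N3, N4, C2, C1 and C5, whose one double bond is C2-N4. Neither nitrogen carries a formal charge in it, and C5 is a stereocentre as drawn.

The geometries come from B3LYP-D3(BJ)/def2-SVP; the barriers, electronic energies in the gas phase, count from the complex of the two partners. At B3LYP-D3(BJ)/def2-SVP the saddle point lies 1.3 kcal/mol below the separated molecules and above the complex to which they first bind, 8.6 kcal/mol below them: the barriers here count from that complex. One caution: in a basis of this size each partner borrows the other's basis functions once the two are close, which lowers the complex and the transition state by a few kcal/mol against the separated molecules (basis-set superposition). 7.3 kcal/mol at B3LYP-D3(BJ)/def2-SVP, 7.3 kcal/mol at B3LYP-D3(BJ)/def2-TZVP: this step's barrier moves by 0.0 kcal/mol between the two. The class's own record, 285 steps computed alike: a median move of +0.7 kcal/mol, eight of ten from +0.1 kcal/mol to +1.5 kcal/mol: this step lies under the lower end of that span. The barrier at B3LYP-D3(BJ)/def2-SVP with the class's median added came within 0.8 kcal/mol of the barrier at B3LYP-D3(BJ)/def2-TZVP in eight of ten or more of these steps: allow for as much on a next step of the class. This step's own sum, 8.0 kcal/mol, misses its barrier at B3LYP-D3(BJ)/def2-TZVP by 0.7 kcal/mol: within the allowance; the allowance is the longer of the span's two sides, so a step beyond the span's nearer end can still lie within the allowance; with nothing added the two barriers lie 0.0 kcal/mol apart; this step is one of the 285 steps counted.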